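How high is the barrier to the turn in this oxalyl diamide? The answer starts from the drawing: `N1CCc2nc(C(N[C@H]3[C@@H](N[C:3]([C:1](=[O:7])[NH:4][c:5]4[cH:6]cc(cn4)Cl)=[O:2])CC[C@H](C(=O)N(C)C)C3)=O)sc2C1`

Here C1 and C3 are the bonded carbons of the oxalyl unit. C1 carries O7 and N4, C3 carries O2 and a nitrogen on the cyclohexane ring, and N4 carries H4 and a chloropyridyl ring through C5. The moving part is the bond C1-N4. No bond forms or breaks: this is a rotation about the bond from carbon to nitrogen in an N-aryl amide. The cyclohexane ring also bears a dimethylamide and an amide leading to a thiazole fused to a six-membered ring. A neural network potential named OrbMol v2 produced both energies and geometries.

The forecaster took the start for the usual amide form, with the ring beside O7 and H4 turned toward the neighbouring carbonyl, held by a contact from H4 to O2, by the ring hydrogen on C6 against O7, and by a ring coplanar with the amide. It judged that the end form, with the ring beside C3 and its carbonyl, lost those contacts, forced the ring to twist and aligned the dipoles less well, while a hydrogen bond from the far amide hydrogen to the ring nitrogen offered only partial relief. It therefore placed the end well above the start. For the barrier, it reasoned that the turn had to break the conjugation between nitrogen and carbonyl. It thought the electron-poor pyridyl ring already shared the lone pair, which weakened the amide link and pulled the barrier below that of a plain amide. Against this, it weighed the stronger demand on the lone pair from the neighbouring carbonyl and the loss of the stabilising contacts at the saddle. With the lone pair out of conjugation there, it looked for a clear stretch in C1-N4.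

The calculation answers in turn. Gas-phase electronic energy is meant, counted from the first minimum, save where noted. The turn costs a climb of 17.7 kcal/mol in electronic energy to the saddle point. The path was traced from a single starting conformer. The forecast of 17.0 kcal/mol for the barrier in electronic energy proved 0.7 kcal/mol too low. The thermal terms give 16.4 kcal/mol as the free energy of activation at 298 K (Grimme's treatment of low modes), and the profile also holds a return barrier of 15.3 kcal/mol in electronic energy. The step ends 2.4 kcal/mol above its start in electronic energy. In free energy at 298 K the end lies at 2.2 kcal/mol against the start. For the end minus the start in electronic energy the guess was 7.0 kcal/mol, 4.6 kcal/mol too high. The potential imitates ωB97M-V/def2-TZVPD.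

The geometry follows the same path. C5 and H4 trade places: C5 is on the side of O7 before the turn, H4 after the turn. The torsion O7-C1-N4-H4 runs from about -175° through 77° at the saddle to about 10°. The dihedral angle O7-C1-N4-C5 is about -10° before the turn, -65° in the transition structure and about -175° after the turn. At the saddle point C5 and H4 straddle the carbonyl plane and lean toward O7. At the transition state C1-N4 reads 1.42 Å; it is 1.36 Å before the turn and 1.35 Å after the turn. On the axis at the saddle point the forecaster gave 1.43 Å, which is 0.01 Å too long. The sum of the three bond angles at N4 reads about 350° at the saddle, against 359° before the turn and 360° after the turn. C1-O7 goes from 1.21 Å through 1.20 Å at the saddle point to 1.22 Å. Before the turn C1-C3 is 1.55 Å, at the transition state 1.54 Å, after the turn 1.55 Å. The contact H4···O2 is 2.1 Å before the turn, 3.5 Å in the transition structure and 3.9 Å after the turn. A turn about N4-C5 comes with the motion. Before the turn the tilt about N4-C5, counted from flat, is about 25°, at the saddle point about 35°, after the turn about 45°. Just one of the two ways over the top was followed.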